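A: The forecaster had the drawn structures, the list of bonds that change, and the level and medium. It saw no energy and no geometry from the calculation.

B: Then start where it started. What do the structures show?

A: The reactant is `CC(C)=C(N)NC=O`, the product `CC1(C)OC2NC21N`. With labels the step reads `C[C:8](C)=[C:9](N)N[CH:6]=[O:3]>>C[C:8]1(C)[O:3][CH:6]2N[C:9]21N`. C9-C6 forms and C8-O3 forms. C9-C8 drops to a single bond, and C6-O3 drops to a single bond. The reacting atoms make a ring of four.

B: And the nitrogen between C9 and C6 stays in place?

A: Yes, so the product has a three-membered ring sharing an edge with the four-membered ring that holds the oxygen.

B: How did the forecaster get from there to a barrier?

A: The forecaster reasoned that two small rings are made at once while two double bonds are traded for single bonds. It expected the product to lie high above the reactant. The forecaster argued that the pairing of atoms runs against the usual polarity of the two groups, since C8 would rather attack C6. It also held that a four-centre closure of this type should be disfavoured by its orbitals. On both counts it expected a very high barrier.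

B: And the look of the transition state?

A: The forecaster inferred from the high-lying product that the transition state should be late. It pictured both new bonds closing jointly, since it thought that no open-chain intermediate would be plausible. It expected C9-C6 to be the shorter of the two new contacts at the saddle point, and it expected C8-O3 to be resisted by the carbon that bears the two methyl groups.

B: Now the calculation. What is the geometry at the saddle point?

A: The calculation gives C9-C6 at 1.61 Å and C8-O3 at 2.19 Å at the transition state. For reference it gives a C9-C6 distance of 1.48 Å at the product end of the path and a C8-O3 distance of 1.47 Å.

B: How far along are the two bonds by bond order?

A: A word on definitions: the charges are IAO charges and the bond orders are of Wiberg's kind, in the IAO basis. By that count, C9-C6 stands at 70% of its change in bond order at the transition state, and C8-O3 stands at 30% of its change in bond order. The calculation also finds that the two forming bonds have made 50% of their change in bond order on average.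

B: Do the charges move?

A: The calculation puts -0.09 e on C8 at the reactant end of the path and -0.46 e on O3. At the saddle point it puts 0.28 e on C8 at the transition state and -0.62 e on O3.

B: Is there any intermediate on the way?

A: According to the calculation, the path has a single stage. The saddle point has a single imaginary frequency of 1004i cm-1.

B: Then the energies. By what convention?

A: Here what follows is electronic energy at B3LYP-D3(BJ)/def2-SVP in the gas phase wherever nothing else is named, with each barrier counted from the minimum at the reactant end of the path. The calculation gives a barrier of 91.8 kcal/mol in electronic energy above the minimum at the reactant end of the path at B3LYP-D3(BJ)/def2-SVP in the gas phase. For the whole step it gives a reaction energy of 50.2 kcal/mol in electronic energy between the minima at the two ends of the path at B3LYP-D3(BJ)/def2-SVP in the gas phase.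

B: Take the guesses one at a time. The barrier?

A: On the barrier, the blind forecast of 58.0 kcal/mol for the barrier in electronic energy above the minimum at the reactant end of the path at B3LYP-D3(BJ)/def2-SVP in the gas phase came out 33.8 kcal/mol too low.

B: The place of the saddle point on the path?

A: On that, the blind forecast that the transition state would be late does not hold: the saddle point is central.

B: The carbon-carbon contact?

A: For this length, the blind forecast of 1.90 Å for C9-C6 at the transition state came out 0.29 Å too long.

B: And the carbon-oxygen contact?

A: For that one, the forecast of 2.00 Å for C8-O3 came out 0.19 Å too short. On the same geometries the more reliable ωB97M-V/def2-TZVP gives this step a barrier of 87.2 kcal/mol and a reaction energy of +41.8 kcal/mol.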